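Start with the frontier orbitals of the two molecules in this step: `Clc1ccccc1[N:2]=[N+:7]=[N-:1].CS(=O)(=O)[C:6]#[N:8]>>CS(=O)(=O)[c:6]1[n:2](-c2ccccc2Cl)[n:7][n:1][n:8]1`. Partner A is `[N-:1]=[N+:7]=[N:2]c1ccccc1Cl`, which bears N1, N2 and N7, and partner B is `CS(=O)(=O)[C:6]#[N:8]`, which bears C6 and N8. On the filled side, the calculation has the HOMO of partner A at -6.4 eV at B3LYP-D3(BJ)/def2-SVP and the HOMO of partner B at -9.2 eV at B3LYP-D3(BJ)/def2-SVP. On the empty side stand the LUMO of partner A at -1.3 eV at B3LYP-D3(BJ)/def2-SVP and the LUMO of partner B at -1.3 eV at B3LYP-D3(BJ)/def2-SVP. Which pairing of a filled orbital with an empty one lies closer? The gap from the HOMO of partner A to the LUMO of partner B at B3LYP-D3(BJ)/def2-SVP, 5.1 eV, is smaller than the gap from the HOMO of partner B to the LUMO of partner A at B3LYP-D3(BJ)/def2-SVP, 8.0 eV.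

Now the drawing. In partner A the chain runs from N2, which carries the chlorophenyl ring, through N7 to N1, and the chlorine stands on the ring carbon next to the one bearing N2. In partner B, C6 carries the methylsulfonyl group and a triple bond to N8. The new bonds are N2-C6 and N1-N8, and no bond is drawn as breaking. The product carries a five-membered ring of four nitrogens and one carbon. As drawn, from left to right, this step is a 1,3-dipolar cycloaddition of an organic azide to a nitrile.

Several questions are open. Does the path pass through an intermediate on its way to that ring? How long are the new bonds at the transition state, and how far has each come? Which partner gives electrons, and what does it cost to bend each molecule into shape? How high is the barrier, and where does the step end?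

The path runs in one stage. The optimised structure has 1.85 Å for N2-C6 and 2.28 Å for N1-N8 at the transition state. The finished ring has N2-C6 at 1.35 Å at the product end of the path and N1-N8 at 1.36 Å. The charges are IAO charges and the bond orders are of Wiberg's kind, in the IAO basis, at B3LYP-D3(BJ)/def2-SVP. How far has each new bond come? N2-C6 has made 35% of its change in bond order at the transition state, and N1-N8 has made 20% of its change in bond order. Where between the two ends of the path does this structure lie? The two forming bonds have made 27% of their change in bond order on average, and the transition state is early. Among the bonds already present, the same structure has N7-N1 with a bond order of 2.23 at the transition state and C6-N8 with a bond order of 2.48.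

Next, the electrons. Partner A has given up 0.20 e of charge at the transition state, and partner B has taken up 0.20 e of charge at the transition state. Where on partner B does that charge go? The path takes N8 from a charge of -0.16 e on N8 at the reactant end of the path to a charge of -0.28 e on N8 at the transition state. C6 goes from a charge of -0.16 e on C6 at the reactant end of the path to a charge of -0.13 e on C6 at the transition state.

Now the energies, and what follows is electronic energy at ωB97M-V/def2-TZVP on geometries from B3LYP-D3(BJ)/def2-SVP in the gas phase wherever nothing else is named, with each barrier counted from the complex of the two partners. What does the bending cost each molecule? The electronic distortion energy of partner A at B3LYP-D3(BJ)/def2-SVP in the gas phase, 18.5 kcal/mol, is larger than that of partner B, 8.0 kcal/mol. Against that cost stands an electronic interaction energy of -19.5 kcal/mol between the two distorted partners at the transition state at B3LYP-D3(BJ)/def2-SVP in the gas phase. How high is the climb from the complex? The calculation puts it at a 19.3 kcal/mol barrier in electronic energy above the complex of the two partners at ωB97M-V/def2-TZVP//B3LYP-D3(BJ)/def2-SVP in the gas phase. Where does the step end? It closes with a reaction energy in electronic energy between the minima at the two ends of the path at ωB97M-V/def2-TZVP//B3LYP-D3(BJ)/def2-SVP in the gas phase that comes to -33.8 kcal/mol.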